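The methyl member is `C[C:2]1=[CH:6][CH2:8][CH2:1]1>>C[C:2]([CH:6]=[CH2:8])=[CH2:1]`, and the tert-butyl member is `CC(C)(C)[C:2]1=[CH:6][CH2:8][CH2:1]1>>CC(C)(C)[C:2]([CH:6]=[CH2:8])=[CH2:1]`.

One class holds both reactions shown: taken from left to right as drawn, either one is an electrocyclic ring opening of a cyclobutene.

Both reactions change bonds among the same four carbons, C1, C2, C6 and C8, and they change them in the same way. The left-hand side of each is a four-membered ring with its double bond between C2 and C6. The right-hand side of each is an open chain with no ring, in which C1 and C8 are methylene ends. C8-C1 breaks. C8-C6 rises to a double bond, C2-C1 rises to a double bond, and C6-C2 drops to a single bond. The one group changed from member to member sits on C2: a methyl group in the methyl member, a tert-butyl group in the tert-butyl member. On both sides that group stands directly on C2, an atom whose bonds change, and C2 is bonded to C1, one end of the broken bond.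

Reaction energies are ranked with their signs, the more negative being the lower, and not ranked at 1.0 kcal/mol or less apart; neither the level nor the medium changes: each number is a reaction energy at B3LYP-D3(BJ)/def2-SVP in the gas phase; structures are not part of the comparison: reactants and products are those of B3LYP-D3(BJ)/def2-SVP, and so are the harmonic frequencies; for both members the reaction energy is taken between the reactant and the product, each at its lowest located minimum, right-hand side less left-hand side; in the zero-point-corrected energy each molecule's electronic energy is raised by the zero-point energy of its harmonic vibrations.

The methyl member's reaction energy in electronic energy amounts to -9.6 kcal/mol, the tert-butyl member's to -4.6 kcal/mol: a difference of 5.0 kcal/mol, and the methyl member lies lower.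

For the reaction energy in the zero-point-corrected energy the calculation returns -10.1 kcal/mol for the methyl member and -5.2 kcal/mol for the tert-butyl member: a difference of 4.9 kcal/mol, and the methyl member lies lower.

The difference, the tert-butyl member's reaction energy less the methyl member's, is what a formal exchange would cost or give: the tert-butyl member's reaction forwards together with the methyl member's backwards.

The step from electronic energy to the zero-point-corrected energy changes the reaction energy of the methyl member by -0.5 kcal/mol and that of the tert-butyl member by -0.6 kcal/mol; the difference between the two changes by 0.1 kcal/mol, from +5.0 kcal/mol to +4.9 kcal/mol.

From 120 reactions of this class 177 pairs were formed and counted: the median shift of a reaction energy is 0.8 kcal/mol in size, the median change of a difference 0.2 kcal/mol; eight in ten differences change by 0.3 kcal/mol or less; of 114 pairs with a lower member in electronic energy, that member is still the lower in the zero-point-corrected energy in 111, the other one in none, and the call is too close in 3; the pairs counted for the class include this pair.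

Looking ahead to the next pair of this class, take the difference as it stands in electronic energy and use that value in the zero-point-corrected energy: eight pairs out of ten stay within 0.3 kcal/mol; of the 114 ranked pairs the ranking survives in 111; a difference changes by 0.2 kcal/mol in the median, a reaction energy on its own shifts by 0.8 kcal/mol: at least twice as much; agreement between the two settings is counted; the accuracy of the harmonic treatment is a separate matter.

The rule, applied to this pair, misses by 0.1 kcal/mol, within the 0.3 kcal/mol allowed; the methyl member stays the lower member, in electronic energy and in the zero-point-corrected energy.

How often such an estimate holds was counted on some computed cases of the class; for further cases it may hold less often.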